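Exam question: for the step `[CH:2]#[N+:7][NH-:6].C[C:4]#[C:1]c1cccc(Cl)c1>>C[c:4]1[nH:6][n:7][cH:2][c:1]1-c1cccc(Cl)c1`, follow the atoms from the reactant end to the product end, and state where the transition state lies and how high the barrier is.

Answer. At the reactant end stand two separate molecules. One is `[CH:2]#[N+:7][NH-:6]`, an open chain of three heavy atoms: C2 carries one hydrogen and is joined by a triple bond to N7, which bears the positive formal charge, and N7 is joined by a single bond to N6, which carries one hydrogen and the negative formal charge. The other, `C[C:4]#[C:1]c1cccc(Cl)c1`, has its triple bond between C4 and C1: C4 carries the methyl group, and C1 carries the benzene ring with its chlorine.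

As drawn, from left to right, this step is a 1,3-dipolar cycloaddition of a nitrile imine to an alkyne.

The drawn product is a ring of five atoms, in the sequence C4, N6, N7, C2, C1, with the methyl group still on C4 and the chlorinated benzene ring still on C1. Reading the two sides against each other, two bonds form, C2-C1 and N6-C4, so each end of the chain is joined to one carbon of the alkyne. C2-N7 and C1-C4, drawn triple on the left, are ring bonds on the right, and N7-N6 is a ring bond there too.

The atoms to watch along the path are the two pairs that end up bonded, C2 with C1 and N6 with C4. What follows is electronic energy at B3LYP-D3(BJ)/def2-SVP in the gas phase, with each barrier counted from the complex of the two partners, wherever nothing else is named. The bond orders are of Wiberg's kind, in the IAO basis. The point at 1% of the stretch of the path in which the bonds change has an electronic energy at B3LYP-D3(BJ)/def2-SVP in the gas phase of 11.0 kcal/mol above the complex of the two partners, with 2.59 Å for C2-C1 (bond order 0.07), 2.62 Å for N6-C4 (0.07). Along the path the bonds change in one stage.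

Where does the transition state lie? The transition state lies at 22% of the stretch of the path in which the bonds change. How far have the bond changes come at that point? Judged by how far the bond changes have come at the transition state, 16% on average (under 40% early, over 60% late), the transition state is early; the per cent of the stretch says where it lies on the way, which is another measure. How high is the barrier? The computed step has a barrier that comes to 14.4 kcal/mol above the complex of the two partners, in electronic energy at B3LYP-D3(BJ)/def2-SVP in the gas phase. Beside it stands a barrier that comes to 15.0 kcal/mol above the complex of the two partners, in electronic energy at ωB97M-V/def2-TZVP//B3LYP-D3(BJ)/def2-SVP in the gas phase.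

Next come the same two pairs of atoms, C2 with C1 and N6 with C4. The point at 51% of the stretch of the path in which the bonds change has an electronic energy at B3LYP-D3(BJ)/def2-SVP in the gas phase of 2.5 kcal/mol below the complex of the two partners, with 1.91 Å for C2-C1 (bond order 0.69), 2.11 Å for N6-C4 (0.57). In the calculation, at 51% of that stretch the path is not yet at its end: the energy there lies 98.2 kcal/mol above the minimum at the product end of the path. The calculation gives a -100.7 kcal/mol reaction energy between the minima at the two ends of the path, in electronic energy at B3LYP-D3(BJ)/def2-SVP in the gas phase.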